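Look first at what sits on the reacting atoms. In `N#CC[N:5]=[N+:3]=[N-:6]` the nitrogen N5 carries a methylene group that bears a cyano group, N3 is the central nitrogen, and N6 is the free end. In `Fc1ccc([C:4]#[CH:7])cc1` the carbon C4 carries a phenyl ring with a fluorine opposite the point of attachment, and C7 carries only a hydrogen. What has to happen? N5-C4 forms and N6-C7 forms, and the reacting atoms make a ring of five atoms at the transition state. In the product `N#CC[n:5]1[n:3][n:6][cH:7][c:4]1-c1ccc(F)cc1` the two substituents stand on neighbouring ring atoms, N5 and C4.

How high would you put the climb from the drawings alone? The forecaster reasoned that the cyano group would shift the frontier orbitals of the azide only slightly. It thought that the fluorine would do almost nothing to the alkyne. The forecaster concluded that neither partner was strongly activated, so it expected an ordinary barrier for an uncatalysed addition of this type, pushed up somewhat by the two neighbouring substituents. For the reaction energy, the forecaster argued that trading a triple bond and the cumulated double bonds for two new single bonds in a triazole ring should release a great deal of energy. It expected a twist between the two rings to trim that release slightly.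

Now you need a convention: the level is ωB97M-V/def2-TZVP//B3LYP-D3(BJ)/def2-SVP in the gas phase and the energies are given in electronic energy, unless something else is named; a barrier is counted from the separated molecules. For this saddle point the calculation finds a barrier in electronic energy above the separated molecules at ωB97M-V/def2-TZVP//B3LYP-D3(BJ)/def2-SVP in the gas phase that comes to 17.8 kcal/mol. The blind forecast of 21.0 kcal/mol for the barrier in electronic energy above the separated molecules at ωB97M-V/def2-TZVP//B3LYP-D3(BJ)/def2-SVP in the gas phase lies 3.2 kcal/mol over the calculated value. On the energy of the whole step, the blind forecast of -60.0 kcal/mol for the reaction energy in electronic energy between the separate, relaxed molecules of the two sides at ωB97M-V/def2-TZVP//B3LYP-D3(BJ)/def2-SVP in the gas phase lies 13.2 kcal/mol over the calculated value.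

Is that one barrier the only number you can quote? You can walk through the kinds of energy in turn. Zero-point energy is the vibrational energy that a molecule keeps even in its lowest vibrational state. As for its effect here, going from electronic energy to electronic energy with zero-point energy at B3LYP-D3(BJ)/def2-SVP in the gas phase moves the barrier, counted from the separated molecules, by 0.5 kcal/mol, which counts as about the same. Next in line, going from electronic energy to enthalpy at B3LYP-D3(BJ)/def2-SVP in the gas phase moves the barrier, counted from the separated molecules, by 0.3 kcal/mol, which counts as about the same. What does the free energy do? Going from electronic energy to free energy (harmonic, 1 atm) at B3LYP-D3(BJ)/def2-SVP in the gas phase raises the barrier, counted from the separated molecules, by 12.0 kcal/mol. With the other treatment of the low modes you arrive at a barrier in free energy (low modes after Grimme, 1 atm) above the separated molecules at ωB97M-V/def2-TZVP//B3LYP-D3(BJ)/def2-SVP in the gas phase that comes to 31.3 kcal/mol. Change the standard state as well, and the same saddle point has a barrier in free energy (low modes after Grimme, 1 M) above the separated molecules at ωB97M-V/def2-TZVP//B3LYP-D3(BJ)/def2-SVP in the gas phase that comes to 29.4 kcal/mol.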